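The drawing, `FC(F)[C:4]1=[C:3](C(F)(F)F)[O:5][C:1](=[O:2])[C:9]1=[O:6]>>[O+:2]#[C-:1].FC(F)[C:4]([C:3](C(F)(F)F)=[O:5])=[C:9]=[O:6]`, puts a trifluoromethyl group on C3 and a difluoromethyl group on C4, and these two carbons are ring atoms joined to each other by the drawn double bond. As drawn, from left to right, this step is a loss of carbon monoxide from a furan-2,3-dione to an alpha-oxoketene.

The ring of `[O:2]=[C:1]1[O:5][C:3](C(F)(F)F)=[C:4](C(F)F)[C:9]1=[O:6]` has five atoms: C1, C9, C4, C3 and O5. C1 is a carbonyl carbon with O2 outside the ring, and its two ring neighbours are O5 and C9, so it is the ester carbon of the ring. C9 is a second carbonyl carbon, with O6 on it, and it stands between C1 and C4. Two carbonyl groups therefore sit side by side at C1 and C9. O5 links C1 to C3. C3 bears O5, C4 and the trifluoromethyl group; C4 bears C3, C9 and the difluoromethyl group, whose carbon carries one hydrogen and two fluorines.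

Two bonds break, O5-C1 and C1-C9. These are the two ring bonds of C1, so the ring opens and C1 departs with O2 attached. C1-O2, a double bond in the reactant, is a triple bond in `[C-:1]#[O+:2]`, drawn with a formal negative charge on C1 and a formal positive charge on O2. In the open-chain product `[O:6]=[C:9]=[C:4]([C:3](=[O:5])C(F)(F)F)C(F)F`, C9-C4 rises to a double bond, which gives the cumulated chain of C4, C9 and O6. O5-C3 rises to a double bond, making C3 a ketone carbon, and C4-C3 drops to a single bond. C4 now bears C9, the ketone carbon C3 and the difluoromethyl group.

Electronic energies in the gas phase, barriers from the reactant at its lowest located minimum; both levels on geometries from B3LYP-D3(BJ)/def2-SVP. This step's barrier is 25.1 kcal/mol at B3LYP/def2-SVP and 24.7 kcal/mol at B3LYP-D3(BJ)/def2-SVP: it moves by -0.4 kcal/mol. Of its class 219 steps are computed alike: for them that move has a median of -0.5 kcal/mol, and eight of ten lie between -1.0 kcal/mol and -0.2 kcal/mol: this step lies inside that span. The class's median move, -0.5 kcal/mol, is small: what counts on a next step of this class computed alike is the allowance: the barrier at B3LYP/def2-SVP with the median added came within 0.5 kcal/mol of the barrier at B3LYP-D3(BJ)/def2-SVP in eight of ten or more of these steps. Held against this step: the sum, 24.6 kcal/mol, lies 0.1 kcal/mol from the barrier at B3LYP-D3(BJ)/def2-SVP, 24.7 kcal/mol: inside the allowance.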